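`CO[C@H:2]1[CH:6]=[C:5](F)[C:7]1=O`

Start with the drawing. A methoxy group sits on C2, a fluorine sits on C5, and C7 is the carbonyl carbon between them in the ring: `CO[C@H:2]1[CH:6]=[C:5](F)[C:7]1=O>>CO/[CH:2]=[CH:6]/[C:5](F)=[C:7]=O`. The reactant is a four-membered ring, and the product is an open chain ending in a ketene. Reading across the arrow, C7-C2 breaks, C6-C2 rises to a double bond, C7-C5 rises to a double bond and C5-C6 drops to a single bond.

As drawn, from left to right, this step is an electrocyclic ring opening of a cyclobutenone to a vinylketene.

Now what one would guess with only the structures in hand. The forecaster reasoned that the methoxy group on C2 would turn outward and feed its lone pair into the growing pi system. The fluorine on C5 should push weakly the other way. The forecaster expected a barrier a little below that of the unsubstituted ring. For the energy of the whole step, the forecaster reasoned that opening the ring would gain almost what forming the ketene costs. Conjugation of the methoxy group in the product should tilt the balance slightly downhill and the fluorine slightly back. The forecaster concluded that the reaction energy would be about even and marginally exothermic.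

Now the height of the climb, and first the convention for these notes: unless something else is named, an energy here is an electronic energy at ωB97M-V/def2-TZVP on geometries from B3LYP-D3(BJ)/def2-SVP in the gas phase, and a barrier is counted from the reactant at its lowest located minimum. For this ring the calculation arrives at a barrier in electronic energy above the reactant at its lowest located minimum at ωB97M-V/def2-TZVP//B3LYP-D3(BJ)/def2-SVP in the gas phase that comes to 28.6 kcal/mol.

The blind forecast of 26.0 kcal/mol for the barrier in electronic energy above the reactant at its lowest located minimum at ωB97M-V/def2-TZVP//B3LYP-D3(BJ)/def2-SVP in the gas phase was 2.6 kcal/mol too low.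

What does the same saddle point cost at other levels? Keeping the structures of the saddle point and of the minima on both sides as B3LYP-D3(BJ)/def2-SVP gave them, the barrier in electronic energy above the reactant at its lowest located minimum in the gas phase is 23.7 kcal/mol at B3LYP-D3(BJ)/def2-SVP, 27.9 kcal/mol at M06-2X/def2-TZVP, 25.6 kcal/mol at PBE0-D3(BJ)/def2-TZVP, 29.6 kcal/mol at ωB97X-D/def2-SVP and 28.6 kcal/mol at ωB97M-V/def2-TZVP. The geometry's own level is the reference for the three shifts worth writing down. To begin with, in electronic energy in the gas phase, the change from B3LYP-D3(BJ)/def2-SVP to M06-2X/def2-TZVP//B3LYP-D3(BJ)/def2-SVP raises the barrier, counted from the reactant at its lowest located minimum, by 4.1 kcal/mol. Next, in electronic energy in the gas phase, the change from B3LYP-D3(BJ)/def2-SVP to PBE0-D3(BJ)/def2-TZVP//B3LYP-D3(BJ)/def2-SVP raises the barrier, counted from the reactant at its lowest located minimum, by 1.9 kcal/mol. Finally, in electronic energy in the gas phase, the change from B3LYP-D3(BJ)/def2-SVP to ωB97X-D/def2-SVP//B3LYP-D3(BJ)/def2-SVP raises the barrier, counted from the reactant at its lowest located minimum, by 5.9 kcal/mol.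

Where does the step lead? The path ends with a 9.3 kcal/mol reaction energy in electronic energy between the minima at the two ends of the path at ωB97M-V/def2-TZVP//B3LYP-D3(BJ)/def2-SVP in the gas phase. The same minima show a 5.9 kcal/mol reaction energy in electronic energy between the minima at the two ends of the path at B3LYP-D3(BJ)/def2-SVP in the gas phase. The relaxed molecules show a 7.4 kcal/mol reaction energy in electronic energy between the separate, relaxed molecules of the two sides at ωB97M-V/def2-TZVP//B3LYP-D3(BJ)/def2-SVP in the gas phase.

The blind forecast of -1.0 kcal/mol for the reaction energy in electronic energy between the separate, relaxed molecules of the two sides at ωB97M-V/def2-TZVP//B3LYP-D3(BJ)/def2-SVP in the gas phase was 8.4 kcal/mol too low.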